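On seeing `C[CH:5](C)[CH:7](C)[O:8][NH2:1]`, the forecaster thought of a fragmentation in a single cyclic event. The hydrogen H1 leaves the nitrogen N1 and ends on the isopropyl carbon C5. As drawn, N1-H1 breaks, C5-H1 forms and C7-C5 breaks. The products are propane, `CCC`, and the charge-separated fragment `[H]/N=[O+]/[CH-]C`.

What would the fragment left behind cost? The forecaster reasoned that a positive oxygen between a doubly bonded nitrogen and a carbanionic carbon would be a poor place to arrive at. It reasoned that the methyl group on the carbanionic carbon would give the negative charge no relief, and that the lone hydrogen on nitrogen would do nothing for the positive oxygen. The forecaster concluded that the barrier should lie above that of ordinary fragmentations of this cyclic type, since a strong carbon-carbon bond would have to be given up as well.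

Where on the path would the saddle point lie? The forecaster argued that so costly a product should pull the transition state toward the product side. It expected the carbon-carbon bond to be stretched beyond a normal single bond there. It expected the hydrogen to be elongated from nitrogen but still partly bonded to it.

Now the geometry from the calculation. In the transition state the reacting atoms N1, H1, C5, C7 and O8 form a ring of five atoms. The starting molecule has C7-C5 measuring 1.54 Å at the reactant end of the path and N1-H1 measuring 1.02 Å. The saddle point shows 1.40 Å for C5-H1 and 2.52 Å for C7-C5 and 1.30 Å for N1-H1 at the transition state.

How far has each bond changed? A word on the measures: the bond orders are of Wiberg's kind, in the IAO basis and the charges are IAO charges, at B3LYP-D3(BJ)/def2-SVP. The calculation gives a bond order of 0.31 for C7-C5 at the transition state and a bond order of 0.48 for N1-H1. For the new bond to carbon it gives a bond order of 0.44 for C5-H1. Over the whole set, the three forming and breaking bonds have made 55% of their change in bond order on average.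

What moves in the imaginary mode? The calculation gives a single imaginary frequency of 1540i cm-1. Within that mode, of the stretching of the three forming and breaking bonds in the imaginary mode, C5-H1 makes up 53%, and of the stretching of the three forming and breaking bonds in the imaginary mode, N1-H1 makes up 47%.

How high is the climb? The convention comes before the number: unless something else is named, an energy here is an electronic energy at ωB97M-V/def2-TZVP on geometries from B3LYP-D3(BJ)/def2-SVP in the gas phase, and a barrier is counted from the minimum at the reactant end of the path. The calculation gives a barrier of 85.2 kcal/mol in electronic energy above the minimum at the reactant end of the path at ωB97M-V/def2-TZVP//B3LYP-D3(BJ)/def2-SVP in the gas phase. For the step as a whole it gives a reaction energy of 59.6 kcal/mol in electronic energy between the minima at the two ends of the path at ωB97M-V/def2-TZVP//B3LYP-D3(BJ)/def2-SVP in the gas phase.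

The verdicts come item by item. On the barrier: the blind forecast of 70.0 kcal/mol for the barrier in electronic energy above the minimum at the reactant end of the path at ωB97M-V/def2-TZVP//B3LYP-D3(BJ)/def2-SVP in the gas phase came out 15.2 kcal/mol too low. On the place of the saddle point: the blind forecast that the transition state would be late does not hold: this is a central transition state. On the carbon-carbon distance: the blind forecast of 2.20 Å for C7-C5 at the transition state came out 0.32 Å too short. On the bond from nitrogen to hydrogen: the forecast of 1.35 Å for N1-H1 came out 0.05 Å too long, which counts as a hit.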